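`C/[CH:2]=[N:3]\O.[OH:1][CH2:6][CH3:5]`

I start with the bonds. C5-C2 forms. H1-N3 forms. C6-C5 breaks. O1-H1 breaks. That is what the drawn structures demand, so I commit to it.

The two molecules are `C/[CH:2]=[N:3]\O` and `[OH:1][CH2:6][CH3:5]`. In the alcohol, O1 carries H1 and is joined to C6, and C6 is joined to the methyl carbon C5. In the oxime, C2 is doubly bonded to N3, and N3 carries a hydroxyl group. The methyl group leaves C6 and ends on C2. The hydrogen leaves O1 and ends on N3. What remains of the alcohol is `[O:1]=[CH2:6]`, where C6-O1 rises to a double bond. The other product is `C[CH:2]([NH:3]O)[CH3:5]`, where C2-N3 drops to a single bond.

I trace the reacting atoms at the saddle point: O1, H1, N3, C2, C5, C6, and round to O1 again. That is a ring of six atoms.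

Now I need an energy, and I fix the convention at once: the level is B3LYP-D3(BJ)/def2-SVP in the gas phase and the energies are given in electronic energy, unless something else is named; a barrier is counted from the separated molecules.

How high is the saddle point at the level that found the geometries? The calculation gives a barrier in electronic energy above the separated molecules at B3LYP-D3(BJ)/def2-SVP in the gas phase that comes to 65.2 kcal/mol. Where do the products lie? For them I note a reaction energy of 7.7 kcal/mol in electronic energy between the separate, relaxed molecules of the two sides at B3LYP-D3(BJ)/def2-SVP in the gas phase.

Next question: what does the number look like with the dispersion term taken away, on the same set of optimised structures? The single points yield a barrier in electronic energy above the separated molecules at B3LYP/def2-SVP//B3LYP-D3(BJ)/def2-SVP in the gas phase that comes to 71.4 kcal/mol. Across the step they return a reaction energy of 9.2 kcal/mol in electronic energy between the separate, relaxed molecules of the two sides at B3LYP/def2-SVP//B3LYP-D3(BJ)/def2-SVP in the gas phase. As for the term itself, at B3LYP-D3(BJ)/def2-SVP, in electronic energy, the D3(BJ) dispersion term lowers the barrier, counted from the separated molecules, by 6.2 kcal/mol.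

One level is left, again as single points on those structures. What barrier comes out there? I find a barrier in electronic energy above the separated molecules at ωB97M-V/def2-TZVP//B3LYP-D3(BJ)/def2-SVP in the gas phase that comes to 75.2 kcal/mol. For the two sides it has a reaction energy of 8.3 kcal/mol in electronic energy between the separate, relaxed molecules of the two sides at ωB97M-V/def2-TZVP//B3LYP-D3(BJ)/def2-SVP in the gas phase. How does this barrier stand against the geometry's own level? Set against B3LYP-D3(BJ)/def2-SVP, ωB97M-V/def2-TZVP//B3LYP-D3(BJ)/def2-SVP raises the barrier, counted from the separated molecules, by 10.0 kcal/mol, both in electronic energy in the gas phase.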